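`CC/[CH:9]=[S+:5]/[O-:3].COC(=O)C[C:6]#[CH:1]`

Five atoms make up the ring in which the bonds of this step change: C9, S5, O3, C1 and C6. Three of them come from the sulfine, and the remaining two are the alkyne carbons. The reaction as drawn is `CC/[CH:9]=[S+:5]/[O-:3].COC(=O)C[C:6]#[CH:1]>>CC[C@H:9]1[S:5][O:3][CH:1]=[C:6]1CC(=O)OC`. The step drawn here, read from left to right, is a 1,3-dipolar cycloaddition of a sulfine (a thiocarbonyl oxide) to an alkyne. This sulfine has two forms, and this step starts from the one with the larger group on carbon across from the oxygen; its barrier and reaction energy count from that form alone.

Read from the structures, C9 carries the ethyl group and one hydrogen and is drawn double-bonded to S5. S5 carries O3, with a formal positive charge on sulfur and a formal negative charge on oxygen. In the other reactant, C1 is the terminal alkyne carbon, with one hydrogen, and C6 carries the methylene group that leads on to the methyl ester. Two bonds form: C9-C6 and O3-C1. C9-S5 drops to a single bond. C6 and C1, joined by a triple bond at the left of the arrow, are joined by a double bond at the right. The drawn product holds a five-membered ring. The formal charges on S5 and O3 are gone from it.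

The structures leave open where the transition state lies and how the two new bonds share the change; the calculation speaks to both. The level is B3LYP-D3(BJ)/def2-SVP in the gas phase, the energies are given in electronic energy and a barrier is counted from the complex of the two partners, unless something else is named. The bond orders are of Wiberg's kind, in the IAO basis.

Where on the path does the transition state lie? The transition state lies at 37% of the stretch of the path in which the bonds change. The atoms to watch at that point are the pairs C9 and C6, and O3 and C1. 37% into the stretch of the path in which the bonds change, the electronic energy at B3LYP-D3(BJ)/def2-SVP in the gas phase stands at 22.7 kcal/mol above the complex of the two partners; C9-C6 is 2.27 Å long (bond order 0.33), O3-C1 is 2.09 Å long (0.33). For the climb to this saddle point, the calculation gives a barrier of 22.7 kcal/mol at B3LYP-D3(BJ)/def2-SVP in the gas phase, in electronic energy, above the complex of the two partners. Beside it stands a barrier of 29.5 kcal/mol at ωB97M-V/def2-TZVP//B3LYP-D3(BJ)/def2-SVP in the gas phase, in electronic energy, above the complex of the two partners.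

How do the two forming bonds compare at this saddle point? At the transition state, C9-C6 and O3-C1 are about equally far along. And what share of their change in bond order have they made there? The two forming bonds have made 31% of their change in bond order at the transition state, on average: by that measure (under 40% early, over 60% late) it is early; where it lies on the way, in per cent of the stretch, is another measure.

Do C9-C6 and O3-C1 change together or one after the other? Along the path C9-C6 and O3-C1 change together. Where along the stretch does each pass its midpoint? C9-C6 is half changed at 48% of the stretch of the path in which the bonds change, and O3-C1 is half changed at 52% of that stretch. Along the path the bonds change in one stage.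

Past the saddle point, C9-C6 and O3-C1 are the bonds to read once more. 97% into the stretch of the path in which the bonds change, the electronic energy at B3LYP-D3(BJ)/def2-SVP in the gas phase stands at 36.3 kcal/mol below the complex of the two partners; C9-C6 is 1.64 Å long (bond order 0.95), O3-C1 is 1.43 Å long (1.02). From the point at 97% of that stretch the energy has 18.6 kcal/mol yet to fall to the minimum at the product end of the path. For the whole step, the calculation finds a reaction energy of -54.9 kcal/mol at B3LYP-D3(BJ)/def2-SVP in the gas phase, in electronic energy, between the minima at the two ends of the path. A basis as small as def2-SVP describes oxidised sulfur poorly. B3LYP-D3(BJ)/def2-SVP puts this step's reaction energy too low: on the same geometries ωB97M-V/def2-TZVP gives -45.4 kcal/mol.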